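I write the step down before anything else: `C1CC1[NH2+:1][BH3-:6].CCC[N:5]=[CH2:3]>>C1CC1[NH:1][BH2:6].CCC[NH:5][CH3:3]`. On the left, N1 carries a cyclopropyl ring, B6, H1 and one further hydrogen. N1 is drawn with a plus charge and B6 with a minus charge. B6 carries H6 and two further hydrogens. In the partner, N5 carries a propyl chain and a double bond to C3, and C3 is a methylene end. I commit to the bond changes. H1-N5 forms. H6-C3 forms. H1-N1 breaks. B6-H6 breaks. C3-N5 drops to a single bond.

As drawn, from left to right, this step is a transfer of two hydrogens from an amine borane to an imine.

Now the forecaster's view of it. The forecaster reasoned that H6 would be electron rich and would attack C3. The forecaster expected N1 to supply H1 as a proton to the basic N5. The forecaster reasoned that the two transfers would reinforce each other, and that this should ease the barrier. The forecaster expected the cyclopropyl ring to neither help nor hinder much. The forecaster reasoned that the effects of the propyl chain would roughly cancel. The forecaster expected the boron-nitrogen bond of the product to gain multiple-bond character, and that this would drive the step forward. The forecaster expected a clearly exothermic step.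

Time for an energy. The setting, unless another is named: electronic energy, ωB97M-V/def2-TZVP//B3LYP-D3(BJ)/def2-SVP, the gas phase, with a barrier measured from the separated molecules. The saddle point carries a barrier that comes to 12.0 kcal/mol in electronic energy above the separated molecules at ωB97M-V/def2-TZVP//B3LYP-D3(BJ)/def2-SVP in the gas phase. The blind forecast of 22.0 kcal/mol for the barrier in electronic energy above the separated molecules at ωB97M-V/def2-TZVP//B3LYP-D3(BJ)/def2-SVP in the gas phase came out 10.0 kcal/mol too high.

Where do I count from? I have used the separated molecules so far. There is a second start. It gives a barrier that comes to 23.1 kcal/mol in electronic energy above the complex of the two partners at ωB97M-V/def2-TZVP//B3LYP-D3(BJ)/def2-SVP in the gas phase.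

I take one more look at the distance between the two starts. Counted from the complex of the two partners the barrier in electronic energy at B3LYP-D3(BJ)/def2-SVP in the gas phase is 13.9 kcal/mol higher than counted from the separated molecules. One caution: in a basis of this size each partner borrows the other's basis functions once the two are close, which lowers the complex and the transition state by a few kcal/mol against the separated molecules (basis-set superposition).

Next question: what does the method do? I keep the structures and change only the energy evaluation. Keeping the structures of the saddle point and of the minima on both sides as B3LYP-D3(BJ)/def2-SVP gave them, the barrier in electronic energy above the separated molecules in the gas phase is 4.2 kcal/mol at B3LYP-D3(BJ)/def2-SVP, 8.6 kcal/mol at B3LYP-D3(BJ)/def2-TZVP, 9.7 kcal/mol at M06-2X/6-311+G(d,p), 10.7 kcal/mol at M06-2X/def2-TZVP and 12.0 kcal/mol at ωB97M-V/def2-TZVP. I go through the shifts one at a time. Set against B3LYP-D3(BJ)/def2-SVP, B3LYP-D3(BJ)/def2-TZVP//B3LYP-D3(BJ)/def2-SVP raises the barrier, counted from the separated molecules, by 4.4 kcal/mol; both barriers are in electronic energy in the gas phase. Next, set against B3LYP-D3(BJ)/def2-SVP, M06-2X/6-311+G(d,p)//B3LYP-D3(BJ)/def2-SVP raises the barrier, counted from the separated molecules, by 5.5 kcal/mol; both barriers are in electronic energy in the gas phase. Then, set against B3LYP-D3(BJ)/def2-SVP, M06-2X/def2-TZVP//B3LYP-D3(BJ)/def2-SVP raises the barrier, counted from the separated molecules, by 6.5 kcal/mol; both barriers are in electronic energy in the gas phase.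

Last for the barrier, the surroundings. I start with the first solvent. At B3LYP-D3(BJ)/def2-SVP, in electronic energy, a conductor-like polarizable continuum model of acetonitrile in place of the gas phase raises the barrier, counted from the separated molecules, by 7.0 kcal/mol. With the second model, at B3LYP-D3(BJ)/def2-SVP, in electronic energy, the SMD (solvation model based on density) continuum model of acetonitrile in place of the gas phase raises the barrier, counted from the separated molecules, by 7.2 kcal/mol. I move on to the other solvent. At B3LYP-D3(BJ)/def2-SVP, in electronic energy, a conductor-like polarizable continuum model of toluene in place of the gas phase raises the barrier, counted from the separated molecules, by 3.8 kcal/mol. With its second model, at B3LYP-D3(BJ)/def2-SVP, in electronic energy, the SMD (solvation model based on density) continuum model of toluene in place of the gas phase raises the barrier, counted from the separated molecules, by 3.4 kcal/mol.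

Where does the step lead? I finish on the products.

The two sides show a -29.7 kcal/mol reaction energy in electronic energy between the separate, relaxed molecules of the two sides at ωB97M-V/def2-TZVP//B3LYP-D3(BJ)/def2-SVP in the gas phase.

The blind forecast of -21.0 kcal/mol for the reaction energy in electronic energy between the separate, relaxed molecules of the two sides at ωB97M-V/def2-TZVP//B3LYP-D3(BJ)/def2-SVP in the gas phase came out 8.7 kcal/mol too high.

The path has a -23.1 kcal/mol reaction energy in electronic energy between the minima at the two ends of the path at ωB97M-V/def2-TZVP//B3LYP-D3(BJ)/def2-SVP in the gas phase.

The geometry's own method has a -22.8 kcal/mol reaction energy in electronic energy between the minima at the two ends of the path at B3LYP-D3(BJ)/def2-SVP in the gas phase.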